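`C/[N+:5]([O-:6])=[CH:3]/C1CC1.FC(F)[C:1]#[CH:2]`

The ring in which the bonds change has five atoms, C3, N5, O6, C2 and C1, and the two reactants that supply them appear in `C/[N+:5]([O-:6])=[CH:3]/C1CC1.FC(F)[C:1]#[CH:2]>>C[N:5]1[O:6][CH:2]=[C:1](C(F)F)[C@@H:3]1C1CC1`.

As drawn, from left to right, this step is a 1,3-dipolar cycloaddition of a nitrone to an alkyne.

C3 carries the cyclopropyl ring, O6 carries the formal negative charge, C1 carries the difluoromethyl group and C2 bears hydrogen. Two bonds form, C3-C1 and O6-C2. C3-N5 drops to a single bond, and the triple bond C1-C2 stands as a double bond in the product. The barrier of this step can be quoted in several ways. How high is it? How far does the number move with the kind of energy, and how far with the level of theory?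

What follows is electronic energy at ωB97M-V/def2-TZVP on geometries from B3LYP-D3(BJ)/def2-SVP in the gas phase wherever nothing else is named, with each barrier counted from the separated molecules. For the bare electronic energy, the calculation finds a barrier of 8.0 kcal/mol in electronic energy above the separated molecules at ωB97M-V/def2-TZVP//B3LYP-D3(BJ)/def2-SVP in the gas phase. With zero-point energy included, the saddle point presents a barrier of 9.3 kcal/mol in electronic energy with zero-point energy above the separated molecules at ωB97M-V/def2-TZVP//B3LYP-D3(BJ)/def2-SVP in the gas phase. Enthalpy comes next, with a barrier of 8.7 kcal/mol in enthalpy above the separated molecules at ωB97M-V/def2-TZVP//B3LYP-D3(BJ)/def2-SVP in the gas phase. The free energy is the next kind in line, and the step shows a barrier of 22.5 kcal/mol in free energy (harmonic, 1 atm) above the separated molecules at ωB97M-V/def2-TZVP//B3LYP-D3(BJ)/def2-SVP in the gas phase. For the level of the geometries, going from electronic energy to free energy (harmonic, 1 atm) at B3LYP-D3(BJ)/def2-SVP in the gas phase raises the barrier, counted from the separated molecules, by 14.5 kcal/mol.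

In the treatment of low modes after Grimme, the entropy of each vibration lies between that of a harmonic oscillator and that of a free rotor, the softer the vibration the closer to the rotor, while zero-point energy and enthalpy stay harmonic. That treatment of the vibrations gives a barrier of 22.9 kcal/mol in free energy (low modes after Grimme, 1 atm) above the separated molecules at ωB97M-V/def2-TZVP//B3LYP-D3(BJ)/def2-SVP in the gas phase. Changing the standard state of the harmonic free energy leads to a barrier of 20.6 kcal/mol in free energy (harmonic, 1 M) above the separated molecules at ωB97M-V/def2-TZVP//B3LYP-D3(BJ)/def2-SVP in the gas phase. With the low modes treated after Grimme, the same change of standard state leads to a barrier of 21.0 kcal/mol in free energy (low modes after Grimme, 1 M) above the separated molecules at ωB97M-V/def2-TZVP//B3LYP-D3(BJ)/def2-SVP in the gas phase.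

The kind of energy now stays electronic and the geometries stay fixed, while the level of theory varies. With the saddle point and the minima on both sides kept as optimised at B3LYP-D3(BJ)/def2-SVP, the barrier in electronic energy above the separated molecules in the gas phase comes to 2.8 kcal/mol at B3LYP-D3(BJ)/def2-SVP, 8.9 kcal/mol at B3LYP-D3(BJ)/def2-TZVP, 7.0 kcal/mol at M06-2X/6-311+G(d,p), 9.0 kcal/mol at ωB97X-D/6-311+G(d,p) and 8.0 kcal/mol at ωB97M-V/def2-TZVP. Each of these can be set against the level of the geometries. Within the same functional, in electronic energy in the gas phase, the change from B3LYP-D3(BJ)/def2-SVP to B3LYP-D3(BJ)/def2-TZVP//B3LYP-D3(BJ)/def2-SVP raises the barrier, counted from the separated molecules, by 6.1 kcal/mol. With a different functional and basis set, in electronic energy in the gas phase, the change from B3LYP-D3(BJ)/def2-SVP to M06-2X/6-311+G(d,p)//B3LYP-D3(BJ)/def2-SVP raises the barrier, counted from the separated molecules, by 4.2 kcal/mol. Likewise, in electronic energy in the gas phase, the change from B3LYP-D3(BJ)/def2-SVP to ωB97X-D/6-311+G(d,p)//B3LYP-D3(BJ)/def2-SVP raises the barrier, counted from the separated molecules, by 6.2 kcal/mol.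

The step leads to the closed ring of `CN1OC=C(C(F)F)[C@@H]1C1CC1`. The path ends with a -46.7 kcal/mol reaction energy in electronic energy between the minima at the two ends of the path at ωB97M-V/def2-TZVP//B3LYP-D3(BJ)/def2-SVP in the gas phase. The same two ends show a -44.7 kcal/mol reaction energy in electronic energy between the minima at the two ends of the path at B3LYP-D3(BJ)/def2-SVP in the gas phase.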